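The bonds to be made and broken, named by their atom labels, can be read from the labelled reaction `C[C:5]1=[CH:3][C:1](=O)[C@@:7]1(C)CC#N>>C/[C:5]([CH:3]=[C:1]=O)=[C:7](\C)CC#N`. The step drawn here, read from left to right, is an electrocyclic ring opening of a cyclobutenone to a vinylketene.

The reactant is a cyclobutenone, with C1, C3, C5 and C7 as its four-membered ring. C1 is the carbonyl carbon. C3 carries one hydrogen and is drawn doubly bonded to C5, which carries a methyl group. C7 is bonded to both C1 and C5; it is the stereocentre of the reactant and carries a methyl group and a cyanomethyl group. One bond breaks: C1-C7, the single bond between the carbonyl carbon and that stereocentre. No two atoms that stand apart in the reactant become bonded in the product. C1-C3 rises to a double bond, C5-C7 rises to a double bond, and C3-C5 drops to a single bond. The product is an open-chain vinylketene, in which C1 is the ketene carbon, doubly bonded to its oxygen and to C3. C7 is an alkene carbon in the product and has lost its stereocentre, and the drawing places the methyl groups on C5 and C7 on the same side of the C5-C7 double bond.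

The energies are electronic, in the gas phase; only the level of the energy changes: the geometries are those of B3LYP-D3(BJ)/def2-SVP; by reaction energy is meant the difference between the reactant and the product, each at its lowest located minimum. At B3LYP-D3(BJ)/def2-SVP this step's reaction energy is 0.6 kcal/mol; at B3LYP-D3(BJ)/def2-TZVP it is -1.8 kcal/mol: the reaction energy shifts by -2.4 kcal/mol; the reaction energy's sign turns between the two levels. Within the class, over 919 counted steps, the shift has its median at -1.8 kcal/mol; -2.9 kcal/mol to -0.7 kcal/mol holds eight of ten; this step, one of those counted, lies inside that span. With a further step of this class in hand, take 1.8 kcal/mol off the value at B3LYP-D3(BJ)/def2-SVP, and the result estimates its reaction energy at B3LYP-D3(BJ)/def2-TZVP, usually to within 1.1 kcal/mol, as far as that span reaches from the median; that margin is on the change of level alone. This step by the rule: 0.6 kcal/mol less 1.8 kcal/mol comes to -1.2 kcal/mol; the calculation at B3LYP-D3(BJ)/def2-TZVP has -1.8 kcal/mol, a gap of 0.6 kcal/mol, inside the margin.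

How often such an estimate holds was counted on some computed cases of the class; for further cases it may hold less often.

This step's reaction energy is better taken from ωB97M-V/def2-TZVP, which on the same geometries gives +3.1 kcal/mol. Whether the step is uphill or downhill therefore depends on the level.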